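Let us start with what the forecaster can see, and what not. It sees the two drawn molecules, the list of bonds that change, and the question asked; it sees nothing from the calculation. For our names, partner A is `[CH-:3]=[NH2+:9]`, which bears C3 and N9, and partner B is `C/[CH:1]=C(\N)OC`, which bears C1 and H1. On the board the step is plain to read. C3 carries a formal negative charge next to a positively charged N9. C1 is an alkene carbon with a methyl group and H1 on it, and the neighbouring alkene carbon carries an amino group and a methoxy group. C3-C1 forms, C3-H1 forms, and C1-H1 breaks, so the three reacting atoms close a ring of three at the saddle point.

Now the reasoning from the structures alone. The forecaster pictured partner A as a carbene whose nitrogen feeds its empty orbital, and it reasoned that such a carbon would be nucleophilic. The forecaster judged C1 to be electron rich as well, since the amino and methoxy groups should push toward it. The forecaster concluded that two nucleophilic carbons would have to meet, so the barrier should be moderate and clearly above nothing. It reasoned that the alkene would push into the carbene carbon while the hydrogen rides over as the new carbon-carbon bond tightens. The carbon-carbon contact was expected to be already shortened at the saddle point, and the bond from C1 to its hydrogen was expected to be only moderately stretched. The forecaster guessed a central transition state.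

We turn to the geometry that the calculation gives. The saddle point shows lengths of 1.23 Å for C3-H1 and 2.20 Å for C3-C1 and 1.40 Å for C1-H1 at the transition state. For reference, the path has C1-H1 measuring 1.10 Å at the reactant end of the path, and it has C3-C1 measuring 1.51 Å at the product end of the path. Before we talk about how far each bond has come, a word on definitions: bond orders are Wiberg bond orders in the IAO basis and charges are IAO charges, at B3LYP-D3(BJ)/def2-SVP. On that scale, C3-C1 has made 49% of its change in bond order at the transition state, and C1-H1 has made 64% of its change in bond order. Over the whole triangle, on average the three forming and breaking bonds stand at 59% of their change in bond order. The motion across the top has a single imaginary frequency of 1231i cm-1, and of the stretching of the three forming and breaking bonds in the imaginary mode, C1-H1 makes up 76%.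

Next we ask how high the saddle point lies, and we fix the convention once: barriers are counted from the complex of the two partners; unless something else is named they are given in electronic energy, in the gas phase, at ωB97M-V/def2-TZVP//B3LYP-D3(BJ)/def2-SVP. The calculation gives a barrier of 31.9 kcal/mol in electronic energy above the complex of the two partners at ωB97M-V/def2-TZVP//B3LYP-D3(BJ)/def2-SVP in the gas phase. Beyond the top, the calculation gives a reaction energy of -49.9 kcal/mol in electronic energy between the minima at the two ends of the path at ωB97M-V/def2-TZVP//B3LYP-D3(BJ)/def2-SVP in the gas phase.

Now we go down the list, item by item. On the height of the climb: the blind forecast of 21.0 kcal/mol for the barrier in electronic energy above the complex of the two partners at ωB97M-V/def2-TZVP//B3LYP-D3(BJ)/def2-SVP in the gas phase came out 10.9 kcal/mol too low. On the new carbon-carbon contact: the blind forecast of 2.05 Å for C3-C1 at the transition state came out 0.15 Å too short, which counts as a hit. On the bond that gives up its hydrogen: the forecast of 1.22 Å for C1-H1 came out 0.18 Å too short. On the position of the saddle point along the path: the blind forecast that the transition state would be central holds: the transition state is central.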